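What sits on the reacting atoms in `[CH:3]#[N+:2][CH2-:7].C[C:9]1=[CH:1]C1>>C[C@@:9]12C[C@@H:1]1[CH2:7][N:2]=[CH:3]2`? As drawn, from left to right, this step is a 1,3-dipolar cycloaddition of a nitrile ylide to an alkene. In the ylide, C3 bears one hydrogen and a triple bond to N2, which carries the formal positive charge; C7 is a methylene end with the formal negative charge. In the alkene, C9 bears a methyl group, C1 a hydrogen, and their double bond lies in a three-membered ring.

Which bonds change? Two bonds form: C3-C9 and C7-C1. C9-C1 drops to a single bond, and the triple bond at N2 becomes a double bond.

What is new in `C[C@:9]12[CH:3]=[N:2][CH2:7][C@H:1]1C2`? A five-membered ring holding a carbon-nitrogen double bond, sharing C9-C1 with the three-membered ring. C9 now bears four carbons, C1 three carbons and a hydrogen, and no formal charge remains.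

Barriers from the separated molecules, in electronic energy, in the gas phase, on geometries optimised at B3LYP-D3(BJ)/def2-SVP. This step's barrier is 8.3 kcal/mol at B3LYP/def2-SVP and 2.6 kcal/mol at B3LYP-D3(BJ)/def2-SVP: it moves by -5.7 kcal/mol. Its class, 105 steps computed alike, has a median of -7.1 kcal/mol for that change, with eight of ten from -8.1 kcal/mol to -6.3 kcal/mol: this step lies over the upper end of that span. Add the class's median to a barrier at B3LYP/def2-SVP: in eight of ten or more of these steps the sum lay within 1.0 kcal/mol of the barrier at B3LYP-D3(BJ)/def2-SVP; on a next step of the class allow for as much. This step itself: 8.3 kcal/mol at B3LYP/def2-SVP against 2.6 kcal/mol at B3LYP-D3(BJ)/def2-SVP, 5.7 kcal/mol apart; with the median added 1.2 kcal/mol, 1.4 kcal/mol apart: outside the allowance. This step is one of the 105 steps counted.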